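In the reaction `C[C:8](=[CH2:2])[N-:4][N+:3]#[C:6]c1ccoc1>>C[C:8]1=[N:4][N:3]=[C:6](c2ccoc2)[CH2:2]1`, the bond to be made joins C6 to C2, and no bonded pair of atoms comes apart, while C8-C2, N4-C8 and C6-N3 each change their drawn bond type. As drawn, from left to right, this step is a 1,5-electrocyclisation of an N-vinyl nitrile imine. The left side is an open chain of five heavy atoms, C2, C8, N4, N3 and C6, with a negative formal charge on N4 and a positive formal charge on N3. C2 is a terminal methylene carbon, double-bonded to C8, and C6 stands at the far end of the chain, triple-bonded to N3. The new bond C6-C2 links these two chain ends, so a five-membered ring closes, and the right side is a neutral ring with no formal charge on any atom. C8-C2 drops to a single bond, N4-C8 rises to a double bond, and C6-N3 is drawn as a double bond in place of a triple bond. C2 bears two hydrogens and is the ring methylene between C6 and C8. C8 bears a methyl group. C6 bears a furan ring, attached through a carbon that has no bond to the furan oxygen. Both levels are run on one set of geometries, from B3LYP-D3(BJ)/def2-SVP; a reaction energy is the difference between the reactant and the product, each at its lowest located minimum; electronic energies in the gas phase are used throughout. For this step the calculation gives a reaction energy of -46.5 kcal/mol at M06-2X/def2-TZVP and of -51.6 kcal/mol at ωB97M-V/def2-TZVP, a shift of -5.1 kcal/mol. For this class (133 counted steps), the median shift is -5.8 kcal/mol, with eight of ten between -6.5 kcal/mol and -5.1 kcal/mol; this step is among those counted and lies at the upper end of that span. For a further step of this class, the reaction energy at ωB97M-V/def2-TZVP is estimated as the one at M06-2X/def2-TZVP less 5.8 kcal/mol, with a margin of 0.7 kcal/mol, that span's farthest reach from its median; the margin tells how well the one level can stand in for the other in this class, not how accurate either is. Applied to this step, the rule turns -46.5 kcal/mol into -52.3 kcal/mol (less 5.8 kcal/mol), against -51.6 kcal/mol at ωB97M-V/def2-TZVP; 0.7 kcal/mol apart, inside the margin.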